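You have two bonds to account for in `Clc1ccccc1/[CH:6]=[CH:4]/[CH2:9][SiH3:8]>>Clc1ccccc1[C@@H:6]([SiH3:8])[CH:4]=[CH2:9]`: Si8-C6 has to be made and Si8-C9 has to be broken. As drawn, from left to right, this step is a 1,3-silyl shift of an allylsilane.

What is the reactant? It is a benzene ring with a chlorine on one carbon and, on the ring carbon next to it, a three-carbon chain. That chain starts at C6, which is joined to the ring and bears one hydrogen. C6 and C4 share a double bond, drawn trans, and C4 bears one hydrogen as well. C9, joined to C4 by a single bond, is a methylene carbon, and it holds Si8, a silicon with three hydrogens.

And the product? Here the chlorinated ring sits on C6, and C6 has four different partners: the ring, one hydrogen, Si8 and C4. You can read C6 as a stereocentre, drawn with one definite configuration. What has become of the chain? C4-C6 drops to a single bond and C4-C9 rises to a double bond. C9 carries two hydrogens and no silicon, and the chain ends as a vinyl group on C6.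

Each reaction energy is taken between the reactant and the product, each at its lowest located minimum; the energies are electronic, in the gas phase; both levels are run on one set of geometries, from B3LYP-D3(BJ)/def2-SVP. This step's reaction energy is 8.0 kcal/mol at B3LYP/def2-SVP and 5.2 kcal/mol at B3LYP-D3(BJ)/def2-SVP: a shift of -2.8 kcal/mol. Among the 227 steps counted for this class, the shift has a median of -2.0 kcal/mol, eight of ten from -2.8 kcal/mol to -0.7 kcal/mol; this step is among those counted and lies at the lower end of that span. On a further step of the class, take 2.0 kcal/mol off its reaction energy at B3LYP/def2-SVP to estimate the one at B3LYP-D3(BJ)/def2-SVP, with a margin of 1.3 kcal/mol, that span's farthest reach from its median; what the margin covers is the shift's spread among the counted steps, not the error of either level. This step by the rule: 8.0 kcal/mol less 2.0 kcal/mol comes to 6.0 kcal/mol, against 5.2 kcal/mol at B3LYP-D3(BJ)/def2-SVP, a gap of 0.8 kcal/mol, inside the margin.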